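Start with the drawing, `[CH:6]#[N+:9][CH2-:3].C[Si](C)(C)OC[C:1]#[CH:7]>>C[Si](C)(C)OC[C:1]1=[CH:7][CH:6]=[N:9][CH2:3]1`, and ask what sits on each reacting atom. On the nitrile ylide, C6 carries one hydrogen and a triple bond to the positively charged N9, while C3 is a methylene end with the formal negative charge, joined to N9 by a single bond. On the alkyne, C7 is the terminal carbon with its one hydrogen, and C1 carries a methylene group whose oxygen is capped by a trimethylsilyl group. As drawn, from left to right, this step is a 1,3-dipolar cycloaddition of a nitrile ylide to an alkyne. Which bonds change? Two bonds form: C6-C7 joins the two carbons that each bear a single hydrogen, and C3-C1 joins the methylene end of the ylide to the substituted alkyne carbon. The C7-C1 triple bond drops to a double bond. What is new in the product? You now have a five-membered ring of C1, C7, C6, N9 and C3, in which C6 is double-bonded to N9, C3 is a ring methylene between N9 and C1, and the formal charges are gone. Barriers from the separated molecules, in electronic energy, in the gas phase, on geometries optimised at B3LYP-D3(BJ)/def2-SVP. 5.1 kcal/mol at B3LYP-D3(BJ)/def2-SVP, 7.6 kcal/mol at ωB97M-V/def2-TZVP: this step's barrier moves by +2.5 kcal/mol between the two. That move has a median of +2.8 kcal/mol in its class (143 steps computed alike) and runs from +2.2 kcal/mol to +3.5 kcal/mol in eight of ten: this step lies inside that span. Take the barrier at B3LYP-D3(BJ)/def2-SVP of a next step computed alike and add the median of its class; the barrier at ωB97M-V/def2-TZVP should lie within 0.7 kcal/mol of that: of the steps counted, eight of ten or more bear that out. Taken as it is, this step's barrier at B3LYP-D3(BJ)/def2-SVP misses the one at ωB97M-V/def2-TZVP by 2.5 kcal/mol; once the median is added the distance is 0.3 kcal/mol (the sum: 7.9 kcal/mol): within the allowance. The 143 steps counted include this step.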